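What path carries the allyl ether `[CH2:6]=[CH:5][CH2:1][O:12][c:3]1c[cH:8][cH:10][c:2](-c2ccccc2F)[cH:11]1` to the ring ketone `C=CC[C@H]1C(=O)C=CC=C1c1ccccc1F`, and how high is its barrier?

The drawing gives the starting point. The oxygen O12 sits on the ring carbon C3 and carries the allyl chain, whose methylene end C1 is bound to O12 and whose double bond lies between C5 and C6. Next to C3 stands the ring carbon C11, which bears a hydrogen. On the other side of C11 stands C2, which carries the fluorophenyl group. The carbon that receives the chain is therefore flanked by the oxygen-bearing carbon and the aryl-bearing carbon.

Comparing the two drawings, C11-C6 forms and O12-C1 breaks. The allyl chain thus leaves O12 and attaches through its far end C6 to C11, which ends up carrying both its hydrogen and the chain. C3-O12 rises to a double bond, and C1-C5 rises to a double bond. C5-C6 drops to a single bond, as do C11-C3 and C2-C11. In the ring, C8-C10 drops to a single bond and C10-C2 rises to a double bond. The atoms O12, C1, C5, C6, C11 and C3 form the six-membered ring of the transition state, a chair, and ring bonds such as C8-C10 lie outside it.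

From the structures alone, one would expect a definite sequence. The forecaster argued that the allylic character of C1 and the ability of the aryl oxygen to carry negative charge should weaken O12-C1. The forecaster thought that forming C11-C6 would require disrupting the aromatic sextet. The forecaster concluded that O12-C1 would change before C11-C6. The forecaster expected a concerted path with a single stage and no intermediate. The forecaster judged that the transition state should be central because the six-membered cyclic array would spread the change over both bonds. The forecaster reasoned that the barrier should reflect the cost of losing the aromatic ring plus extra hindrance from the neighbouring aryl group.

Now the path itself. The level is B3LYP-D3(BJ)/def2-SVP in the gas phase and the energies are given in electronic energy, unless something else is named; a barrier is counted from the minimum at the reactant end of the path. By bond order is meant the Wiberg bond order in the IAO basis.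

The atoms to watch are the pairs C11 with C6 and O12 with C1. At 3% of the stretch of the path in which the bonds change the electronic energy at B3LYP-D3(BJ)/def2-SVP in the gas phase is 12.1 kcal/mol above the minimum at the reactant end of the path, with C11-C6 at 2.61 Å (bond order 0.04), O12-C1 at 1.48 Å (0.88).

Where along this stretch does the summit lie? The transition state lies at 54% of the stretch of the path in which the bonds change. There the calculation gives a barrier of 32.6 kcal/mol in electronic energy above the minimum at the reactant end of the path at B3LYP-D3(BJ)/def2-SVP in the gas phase. The same geometry carries a barrier of 38.6 kcal/mol in electronic energy above the minimum at the reactant end of the path at ωB97M-V/def2-TZVP//B3LYP-D3(BJ)/def2-SVP in the gas phase. For the height of the climb, the blind forecast of 32.0 kcal/mol for the barrier in electronic energy above the minimum at the reactant end of the path at B3LYP-D3(BJ)/def2-SVP in the gas phase came out 0.6 kcal/mol too low, which counts as a hit. The blind forecast that the transition state would be central holds: judged by how far the bond changes have come, the transition state is central.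

Do the two bonds change together or one after the other? O12-C1 reaches half of its change at 40% of the stretch of the path in which the bonds change, and C11-C6 reaches half of its change at 62% of that stretch. At the summit itself, O12-C1 is further along than C11-C6 at the transition state. As for the sequence, the blind forecast that O12-C1 would change before C11-C6 along the path holds: along the path O12-C1 changes before C11-C6.

The same two pairs of atoms remain to be read toward the product end. At 96% of the stretch of the path in which the bonds change the electronic energy at B3LYP-D3(BJ)/def2-SVP in the gas phase is 18.5 kcal/mol above the minimum at the reactant end of the path, with C11-C6 at 1.67 Å (bond order 0.85), O12-C1 at 2.47 Å (0.05). The blind forecast that the path would run in one stage holds: the path has a single stage.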